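I list the bonds from `C1CC(NC(=O)[C@@H](c2ccccc2)N[CH:6][C@H](CC)C)CCC1.[CH:3](=[CH2:9])C(OC)=O>>c1cc(ccc1)[C@@H](N[C@H:6]([CH2:9][CH:3]C(=O)OC)[C@H](CC)C)C(=O)NC1CCCCC1`: C6-C9 forms, C9-C3 turns into a single bond, and I find no bond that breaks. What happens here is an addition of a carbon radical to an alkene that carries an acceptor group.

Now the neighbours. C6 is the radical carbon of the substrate. It carries one hydrogen, a nitrogen and a branched butyl group. That nitrogen is bonded to a stereocentre, which bears a phenyl ring and an amide group with a cyclohexyl ring on its nitrogen. In the methyl acrylate, C9 is the terminal methylene carbon and C3 carries the ester group. In the product, C3 is the radical carbon beside the ester group, and C6 is a new stereocentre.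

I have two questions for the transition state. How far apart are C6 and C9 there? How far has C9-C3 stretched? I need a reference for the alkene bond, and I have C9-C3 of length 1.33 Å at the path's reactant end. For the new bond and the alkene bond, I now have C6-C9 of length 2.34 Å in the transition state and C9-C3 at 1.36 Å in the transition state. The finished bonds come out as C6-C9 at 1.55 Å at the product end of the path and C9-C3 at 1.48 Å at the path's end.

Geometry done. How high is the climb, and where does the step land? For the energies, gas-phase free energy (low modes treated after Grimme, 1 atm and 298 K) is meant, counted from the two partners' complex. Both geometries and energies stem from a neural network potential, OrbMol v2. The climb comes out as a barrier of 5.4 kcal/mol. I finish the step with a -14.1 kcal/mol reaction energy from one end of the path to the other. Just one starting conformer and arrangement of the partners was followed. The potential imitates ωB97M-V with def2-TZVPD.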